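Looking at `[CH:7]#[N+:8][S-:6].CC(C)[C:3]1=[CH:2]CCC1>>CC(C)[C@@:3]12CCC[C@@H:2]1[S:6][N:8]=[CH:7]2`, the forecaster judged C7 to be the electrophilic carbon and, probably mistakenly, C3 the electron-rich one, which in such an alkene is normally the less substituted C2. As drawn, from left to right, this step is a 1,3-dipolar cycloaddition of a nitrile sulfide to an alkene. Partner A is `[CH:7]#[N+:8][S-:6]`, which bears S6, C7 and N8, and partner B is `CC(C)[C:3]1=[CH:2]CCC1`, which bears C2 and C3.

Let us read the drawing slowly, as we would on any whiteboard. S6 stands at one end of partner A and C7 at the other. N8 sits between them with the formal positive charge, and S6 carries the formal negative one. On partner B, C3 bears the isopropyl group and C2 bears one hydrogen. The carbocycle of partner B is five-membered, and the product adds a second five-membered ring to it. Two bonds form, C7-C3 and S6-C2. C3-C2 drops to a single bond, and C7-N8 is drawn triple on the left and double on the right.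

Now we stay with the forecaster's reasoning a while. Having taken C3 for the electron-rich carbon, the forecaster reasoned that the pairing of C7 with C3 should suit both carbons electronically. It reasoned that C3 becoming quaternary should keep C7-C3 long at the transition state. The forecaster thought that large, soft S6 should form an intrinsically long bond to C2, and that S6-C2 should stay long in rough proportion to its final length. The forecaster reasoned that a strongly exothermic addition should reach its saddle point early. The forecaster argued that a reactive partner A and dispersion should help the barrier, while the trisubstituted double bond of partner B and the loss of two pi bonds should cost something.

We let the calculation speak now, one question at a time. How many stages does the path have on its way to the product? The path runs in one stage. We go straight to the saddle point and put a ruler on the new contacts. The optimised structure has C7-C3 at 2.21 Å at the transition state. The forecast of 2.40 Å for C7-C3 is 0.19 Å longer than the calculated value. At the sulfur end of partner A, we read S6-C2 at 2.89 Å. The forecast of 2.55 Å for S6-C2 is 0.34 Å shorter than the calculated value. For scale, we write beside them C7-C3 at 1.52 Å at the product end of the path and S6-C2 at 1.86 Å.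

Now we turn from lengths to electrons, where the bond orders are of Wiberg's kind, in the IAO basis and the charges are IAO charges, at B3LYP-D3(BJ)/def2-SVP. The new contacts carry a bond order of 0.28 for C7-C3 at the transition state and a bond order of 0.23 for S6-C2. On the old multiple bonds we find a bond order of 2.23 for C7-N8 and a bond order of 1.58 for C3-C2. C7-C3 stands at 29% of its change in bond order, and S6-C2 stands at 23% of its change in bond order. The two forming bonds have made 26% of their change in bond order on average. The blind forecast that the transition state would be early holds: the saddle point is early.

Next we ask about the charge on each partner. Partner A has taken up 0.06 e of charge at the transition state, and partner B has given up 0.06 e of charge at the transition state. On the sulfur atom we set a charge of -0.08 e on S6 at the reactant end of the path beside a charge of -0.02 e on S6 at the transition state. On its carbon counterpart we set a charge of -0.16 e on C2 at the reactant end of the path beside a charge of -0.13 e on C2 at the transition state.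

We come to energy at last, and here energies are given in electronic energy at PBE0-D3(BJ)/def2-TZVP//B3LYP-D3(BJ)/def2-SVP in the gas phase, unless something else is named, and a barrier is counted from the separated molecules. The whole step, from one side of the arrow to the other, comes to a reaction energy of -54.6 kcal/mol in electronic energy between the separate, relaxed molecules of the two sides at PBE0-D3(BJ)/def2-TZVP//B3LYP-D3(BJ)/def2-SVP in the gas phase. What does it cost to bend each partner into its saddle-point shape? The electronic distortion energy of partner B at B3LYP-D3(BJ)/def2-SVP in the gas phase, 5.9 kcal/mol, is smaller than that of partner A, 14.5 kcal/mol. The 14.5 kcal/mol of electronic energy to distort partner A, the 5.9 kcal/mol of electronic energy to distort partner B and the electronic interaction energy of -16.3 kcal/mol between them add up to the barrier of 4.1 kcal/mol in electronic energy above the separated molecules at B3LYP-D3(BJ)/def2-SVP in the gas phase. That leaves the climb itself, where the calculation has a 6.0 kcal/mol barrier in electronic energy above the separated molecules at PBE0-D3(BJ)/def2-TZVP//B3LYP-D3(BJ)/def2-SVP in the gas phase. The blind forecast of 14.0 kcal/mol for the barrier in electronic energy above the separated molecules at PBE0-D3(BJ)/def2-TZVP//B3LYP-D3(BJ)/def2-SVP in the gas phase lies 8.0 kcal/mol over the calculated value.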